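`O[CH2:7]O.[H]/[N:5]=[CH:6]/[C:9](C)=[CH2:8]`

C7 of the first molecule carries two hydroxyl groups and two hydrogens, one of them H7; C9 of the second carries a methyl group and stands between C6 and the methylene end C8: `O[CH2:7]O.[H]/[N:5]=[CH:6]/[C:9](C)=[CH2:8]>>C/[C:9]([CH2:8][CH:7](O)O)=[CH:6]/[NH2:5]`. In this step a carbon-carbon bond forms, a hydrogen-nitrogen bond forms, a carbon-hydrogen bond breaks, a carbon-carbon single bond becomes a double bond, a carbon-carbon double bond becomes a single bond and a carbon-nitrogen double bond becomes a single bond; the steps of its class, steps that start from two molecules, taken from a public data set and computed anew, all share this pattern of bonds between the same elements. Membership goes by the changing bonds and by which of them share an atom, not by what else the molecules bear; the largest member has 9 non-hydrogen atoms.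

What are the two molecules? The first is methanediol, a single carbon with its two hydroxyl groups. The second is a branched chain with double bonds at C6-N5 and C9-C8, joined through the C6-C9 single bond; N5 and C6 each bear one hydrogen.

Which bonds change? C7-H7 breaks, N5-H7 forms, and C7-C8 forms. C6-N5 drops to a single bond, C6-C9 rises to a double bond, and C9-C8 drops to a single bond.

What do the reacting atoms make at the saddle point? There C7, C8, C9, C6, N5 and H7 form a ring of six atoms.

What is new in the product? C7 now bears C8, two hydroxyl groups and one hydrogen. C8 is a methylene link between C7 and C9, and N5 is an amino group on C6, with H7 as its second hydrogen.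

Counted from the separated molecules: electronic energies, gas phase, geometries from B3LYP-D3(BJ)/def2-SVP throughout. At B3LYP/def2-SVP this step's barrier is 47.9 kcal/mol, at B3LYP-D3(BJ)/def2-SVP 41.4 kcal/mol: a move by -6.5 kcal/mol. The 51 steps of its class computed alike show -6.1 kcal/mol in the median for that change, eight of ten between -7.5 kcal/mol and -5.0 kcal/mol: this step lies inside that span. The barrier at B3LYP-D3(BJ)/def2-SVP of a next step computed alike is estimated by its barrier at B3LYP/def2-SVP with the class's median added, give or take 1.4 kcal/mol: the sum lay that near in eight of ten or more of the steps counted. This step's own barriers, 47.9 kcal/mol at B3LYP/def2-SVP and 41.4 kcal/mol at B3LYP-D3(BJ)/def2-SVP, differ by 6.5 kcal/mol; the class's median added gives a sum of 41.8 kcal/mol, 0.4 kcal/mol away: within the allowance. This step is itself among the 51 steps counted.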